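`Br[c:3]1[cH:2][cH:7]o[cH:1]1.C[C:9]([N+](=O)[O-])=[CH2:8]>>C[C@@:9]1([N+](=O)[O-])[C@@H:1]2O[C@@H:7]([CH:2]=[C:3]2Br)[CH2:8]1`

`N#C[c:3]1[cH:2][cH:7]o[cH:1]1.C[C:9]([N+](=O)[O-])=[CH2:8]>>C[C@:9]1([N+](=O)[O-])[C@H:1]2O[C@H:7]([CH:2]=[C:3]2C#N)[CH2:8]1`

The two reactions drawn here belong to one class: read from left to right, each is a Diels-Alder reaction.

The alkene is the same in both reactions: a nitroalkene whose C8 is a bare methylene end and whose C9 carries a methyl group and a nitro group. The other partner in each is a furan, a five-membered ring of one oxygen and four carbons, with C1 and C7 bonded to the oxygen and C3 and C2 between them. In the bromo member and the cyano member alike, two new bonds form, C7-C8 and C1-C9, and no bond breaks outright. C8-C9 drops to a single bond, C3-C1 and C7-C2 drop to single bonds, and C2-C3 rises to a double bond. One group is changed from one member to the other: the substituent on C3, a bromine atom in the bromo member and a cyano group in the cyano member. C3 forms no new bond itself, but it is directly attached to C1, which does, so the group stands next to a reacting atom. Each product is bicyclic: a new six-membered carbon ring, C1, C3, C2, C7, C8 and C9, with the furan oxygen bridging C1 and C7. C9 holds the methyl and nitro groups, and the changed group stays on C3, at the remaining double bond.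

The geometries come from B3LYP-D3(BJ)/def2-SVP for both kinds of energy, the harmonic frequencies from the same level; the level B3LYP-D3(BJ)/def2-SVP and the gas phase apply to every barrier here; the two barriers have the same kind of zero: the separated molecules; no lower barrier is named where the two lie within 1.0 kcal/mol; 298.15 K and 1 atm, ideal gas, are the conditions of the free energies; two freely moving molecules have become one body at the saddle point, which trades translation and rotation for vibration, and the free energy counts this trade where the electronic energy does not. In electronic energy, the bromo member has a barrier of 14.5 kcal/mol and the cyano member one of 16.8 kcal/mol: the two lie 2.3 kcal/mol apart, and the bromo member has the lower barrier. The barriers in free energy are 29.5 kcal/mol for the bromo member and 31.8 kcal/mol for the cyano member: the two lie 2.3 kcal/mol apart, and the bromo member has the lower barrier. From electronic energy to free energy the bromo member's barrier moves by +15.0 kcal/mol and the cyano member's by +15.0 kcal/mol: taken as the cyano member's barrier less the bromo member's, the gap is +2.3 kcal/mol before the change and after, the same to the tenth. Over 3,505 counted pairs, made of 3,749 reactions of this class, a gap moves by 0.3 kcal/mol in the median where a barrier moves by 15.0 kcal/mol (sizes alone), and by 0.7 kcal/mol or less in eight pairs of ten; where the gap is called in electronic energy, in 2,051 pairs, the order holds in free energy in 1,832, turns in 1 and is too close to call in 218; this pair is one of those counted. With a further pair of the class in view, carry the gap over from electronic energy to free energy unchanged and allow 0.7 kcal/mol, which covers eight cases of ten; a barrier by itself moves by 15.0 kcal/mol in the median, at least twice as far as a gap (0.3 kcal/mol); these numbers are on the change of the kind of energy alone, not on how true the harmonic treatment is. For this pair the gap's move is 0.0 kcal/mol: within the 0.7 kcal/mol that covers eight cases of ten; the pair's order holds: the bromo member has the lower barrier in electronic energy and in free energy.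

How often such an estimate holds was counted on some computed cases of the class; for further cases it may hold less often.

The members are compared by their exo transition states, and the endo ones are left out.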